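`c1cncc(-c2c[cH:1][cH:5][cH:6][c:2]2[O:10][CH2:7][CH:3]=[CH2:11])c1`

The bond to be made is C6-C11 and the bond to be broken is O10-C7, in the step drawn as `c1cncc(-c2c[cH:1][cH:5][cH:6][c:2]2[O:10][CH2:7][CH:3]=[CH2:11])c1>>C1=C(c2cccnc2)[C:2](=[O:10])[C@@H:6]([CH2:11][CH:3]=[CH2:7])[CH:5]=[CH:1]1`. Read the left side atom by atom. The reactant is an aryl allyl ether: O10 joins the ring carbon C2 to the allyl chain, in which C7 is the methylene bound to oxygen, C3 the middle carbon and C11 the terminal methylene of the C3-C11 double bond. C2 has two ring neighbours. One carries the pyridine ring, joined through a carbon separated from the pyridine nitrogen by one carbon; the other is C6, which bears a hydrogen. C6 is the free ortho carbon, and C5 and C1 lie further along the ring from it. Now walk from C6 through the chain: C6, C2, O10, C7, C3, C11. The two ends of that walk are the atoms joined by the new bond. At the transition state these six atoms form a ring with the shape of a boat, and C5-C1 lies outside it. The drawn change is a Claisen rearrangement onto a ring carbon. The allyl group is bound to the ring through C11 in the product, and C7 is its new terminal methylene. C7-C3 rises to a double bond and C3-C11 drops to a single bond. C2-O10 rises to a double bond, which gives a ketone. In the ring, C6-C2 and C6-C5 each drop to a single bond, and C5-C1 rises to a double bond. The benzene ring is gone: the product is a cyclohexadienone with its carbonyl at C2, and C6 is a stereocentre bearing the hydrogen and the allyl group.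

No structure was relaxed in a solvent: each number there rests on single points at the gas-phase geometries and is set against the gas phase; energies are electronic, at B3LYP-D3(BJ)/def2-SVP, the barrier counted from the minimum at the reactant end of the path; 0.5 kcal/mol or less counts as about the same. For this passage from the ether to the dienone, the calculation gives a barrier of 34.4 kcal/mol in the gas phase. Acetonitrile lowers the barrier by 1.2 kcal/mol in the conductor-like model and lowers it by 0.7 kcal/mol in SMD. The pyridine ring stands on the same ring carbon in reactant and product. Toluene lowers the barrier by 0.6 kcal/mol in the conductor-like model and lowers it by 0.3 kcal/mol in SMD: the second counts as about the same as in the gas phase. Acetonitrile leaves the barrier 0.6 kcal/mol below where toluene leaves it, both in the conductor-like model. C6 is the one ring carbon that takes on a new bond to carbon. By charge is meant the IAO charge. The labelled atoms are the ring carbons C1, C2, C5 and C6, the ether oxygen O10 and the allyl carbons C7, C3 and C11, and the bonds that change at them are C6-C11, O10-C7, C2-O10, C7-C3, C6-C2, C3-C11, C6-C5 and C5-C1. The labelled atoms bear 0.21 e more charge, whatever its sign, at the transition state than at the reactant end of the path. Of every 100 steps computed alike whose labelled atoms bear over 0.10 e more charge, signs aside, at the transition state, acetonitrile in the conductor-like model lowers the barrier in 71, leaves it about the same in 20 and raises it in 9: this step is one of the 71 with the lower barrier; in SMD acetonitrile lowers this step's barrier. For steps of this kind the more reliable ωB97M-V/def2-TZVP puts the gas-phase barrier about 6 kcal/mol higher than B3LYP-D3(BJ)/def2-SVP does, which would make it about 40 kcal/mol for this step.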